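`C/[C:8](C1CC1)=[S+:4]\[O-:9].c1coc([C:6]#[CH:7])n1`

How far does the barrier of one ring closure move when the group on C8 is exchanged?

In all four members the terminal alkyne `C#Cc1ncco1` meets a partner in which C8 is doubly bonded to a positively charged S4 that carries a negatively charged O9. The cyclopropyl member stands for the whole family: `C/[C:8](C1CC1)=[S+:4]\[O-:9].c1coc([C:6]#[CH:7])n1>>C[C@@:8]1(C2CC2)[S:4][O:9][CH:7]=[C:6]1c1ncco1`. Two bonds form, C8-C6 and O9-C7, and the reacting atoms C8, S4, O9, C7 and C6 make up a ring of five atoms at the transition state. C7 is the terminal carbon of the alkyne and C6 the carbon that bears the oxazole ring, so O9 ends up on the terminal carbon and C8 on the ring-bearing one. As drawn, C8-S4 drops to a single bond and C6-C7 passes from triple to double. The product is a five-membered ring with S4 joined to O9 and to C8, and the formal charges on S4 and O9 are gone.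

All four members share that ring and the atoms that take up the new bonds. What differs is one group on C8, the atom that receives the new bond to C6, and the other substituent on C8 is a methyl group throughout. The partners are `C/C(=[S+]\[O-])C1CC1` for cyclopropyl, `CC/C(C)=[S+]/[O-]` for ethyl, `C/C(CC#N)=[S+]\[O-]` for cyanomethyl and `COC/C(C)=[S+]/[O-]` for methoxymethyl. Each group is attached through carbon. In the cyclopropyl member that carbon belongs to a three-membered ring; in the other three it is a methylene carbon. Beyond the methylene, the ethyl member has a methyl group, the cyanomethyl member a cyano group and the methoxymethyl member an oxygen that bears a methyl group. Ethyl and cyclopropyl are made of carbon and hydrogen alone, whereas cyanomethyl brings in nitrogen and methoxymethyl brings in oxygen. Do the two members with a heteroatom in the group stand apart from the two without, or does the three-membered ring set its member apart?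

How high is the climb to the transition state for each partner? What follows is electronic energy at ωB97M-V/def2-TZVP on geometries from B3LYP-D3(BJ)/def2-SVP in the gas phase wherever nothing else is named, with each barrier counted from the separated molecules. In rising order of the barrier in electronic energy above the separated molecules at ωB97M-V/def2-TZVP//B3LYP-D3(BJ)/def2-SVP in the gas phase: the methoxymethyl member, 19.2 kcal/mol, and the cyclopropyl member, 19.5 kcal/mol, and the cyanomethyl member, 19.7 kcal/mol, and the ethyl member, 19.9 kcal/mol, about the same. The four members span a range of 0.7 kcal/mol between the lowest and the highest value of the barrier in electronic energy above the separated molecules at ωB97M-V/def2-TZVP//B3LYP-D3(BJ)/def2-SVP in the gas phase in the series.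

The next quantity to ask about is the reaction energy. Does it run with the barrier from member to member? In rising order of the reaction energy in electronic energy between the separate, relaxed molecules of the two sides at ωB97M-V/def2-TZVP//B3LYP-D3(BJ)/def2-SVP in the gas phase: the cyanomethyl member, -57.6 kcal/mol, and the methoxymethyl member, -57.0 kcal/mol, about the same; the cyclopropyl member, -55.7 kcal/mol, and the ethyl member, -55.6 kcal/mol, about the same.

The transition state comes next, with two new bonds to inspect. The bond orders are of Wiberg's kind, in the IAO basis, at B3LYP-D3(BJ)/def2-SVP. How far apart do the atoms of each new bond stand at that point? In rising order of the length of C8-C6 at the transition state: the cyanomethyl member, 2.43 Å; the ethyl member, 2.47 Å, and the methoxymethyl member, 2.47 Å, about the same; the cyclopropyl member, 2.59 Å. On the oxygen side, in rising order of the length of O9-C7 at the transition state: the cyclopropyl member, 1.82 Å; the methoxymethyl member, 1.91 Å, and the ethyl member, 1.92 Å, about the same; the cyanomethyl member, 1.97 Å.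

How much of its change has each new bond made? On the oxygen side, in rising order of the share of its change in bond order that O9-C7 has made at the transition state: the cyanomethyl member, 33%, and the ethyl member, 36%, and the methoxymethyl member, 36%, about the same; the cyclopropyl member, 42%. The carbon-carbon bond comes member by member. C8-C6 has made 20% of its change in bond order at the transition state of the cyclopropyl member, and C8-C6 has made 23% of its change in bond order at the transition state of the methoxymethyl member. C8-C6 has made 24% of its change in bond order at the transition state of the ethyl member, and C8-C6 has made 26% of its change in bond order at the transition state of the cyanomethyl member.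

Within one member the two new bonds can be set against each other: at the transition state of the cyclopropyl member, C8-C6 is less advanced than O9-C7. Along the path as a whole, the transition state is early in all four members.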